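Start with the drawings, the way one does before setting up a reaction. The nitrone `C=C/[CH:7]=[N+:9](/C)[O-:5]` has a vinyl group and a hydrogen on C7, and C7 is double-bonded to N9. N9 carries a methyl group and the formal positive charge, and O5, bonded to N9, carries the formal negative charge. The alkyne `CCOC[C:4]#[CH:8]` has a bare hydrogen on C8, while C4 carries a methylene that leads on to an ethyl ether. One end of the alkyne is substituted and the other is not, and one end of the nitrone is carbon and the other oxygen.

That gives a fork with two ways to join up. On the path named substituted carbon at carbon, C7 bonds to C4 and O5 bonds to C8: `C=C/[CH:7]=[N+:9](/C)[O-:5].CCOC[C:4]#[CH:8]>>C=C[C@H:7]1[N:9](C)[O:5][CH:8]=[C:4]1COCC`. On the path named substituted carbon at oxygen, C7 bonds to C8 and O5 bonds to C4: `C=C/[CH:7]=[N+:9](/C)[O-:5].CCOC[C:4]#[CH:8]>>C=C[C@H:7]1[N:9](C)[O:5][C:4](COCC)=[CH:8]1`. Two bonds form on each path, and the pairing is all that differs. Both products contain a five-membered ring built from C7, N9, O5 and the two alkyne carbons: `C=C[C@@H:7]1[C:4](COCC)=[CH:8][O:5][N:9]1C` on one side and `C=C[C@@H:7]1[CH:8]=[C:4](COCC)[O:5][N:9]1C` on the other. On either side C7-N9 drops to a single bond, and a ring double bond remains between C4 and C8. The vinyl group takes no part in the drawn change. The two products have the same formula and differ in where the ether chain sits: on the ring carbon next to C7 in one, on the ring carbon next to O5 in the other.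

The forecaster reasoned that C7-C4 would join the two substituted termini. The forecaster argued that both substituents would then have to sit on adjacent ring atoms. It mistook C7 for the nucleophilic end, which in a nitrone is the oxygen, and so reasoned that C7 would seek C8, while O5 would close onto C4. The ether chain was thought to give only a weak electronic bias. The forecaster expected that the substituted carbon at oxygen path would have the lower barrier.

Unless something else is named, barriers are counted from the separated molecules and given in electronic energy, in the gas phase, at ωB97M-V/def2-TZVP//B3LYP-D3(BJ)/def2-SVP. The blind forecast that the substituted carbon at oxygen path would have the lower barrier does not hold: the barrier in electronic energy above the separated molecules at ωB97M-V/def2-TZVP//B3LYP-D3(BJ)/def2-SVP in the gas phase on the substituted carbon at carbon path, 13.4 kcal/mol, and that on the substituted carbon at oxygen path, 12.7 kcal/mol, are about the same.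

Now for the transition states themselves. At each one the reacting atoms form a ring of five atoms. Bond orders are Wiberg bond orders in the IAO basis and charges are IAO charges, at B3LYP-D3(BJ)/def2-SVP. The transition state is early in both paths.

Take the two new bonds of the substituted carbon at carbon path. C7-C4 has covered 32% of the way to its product bond order at the transition state of the substituted carbon at carbon path, and O5-C8 has covered 34% of the way to its product bond order. At the transition state of the substituted carbon at carbon path, O5-C8 and C7-C4 are about equally far along. The rival pairing has its own two new bonds. C7-C8 has covered 35% of the way to its product bond order at the transition state of the substituted carbon at oxygen path, and O5-C4 has covered 30% of the way to its product bond order.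

Setting the two barriers next to each other, the barrier in electronic energy above the separated molecules at ωB97M-V/def2-TZVP//B3LYP-D3(BJ)/def2-SVP in the gas phase of the substituted carbon at oxygen path and that of the substituted carbon at carbon path lie 0.7 kcal/mol apart, which counts as about the same. The substituted carbon at oxygen path and the substituted carbon at carbon path lie too close to name a winner.

What do the atoms carry at the two transition states? Begin with the nitrone carbon, where the charge on C7 at the transition state of the substituted carbon at carbon path, -0.03 e, and that at the transition state of the substituted carbon at oxygen path, -0.03 e, are about the same. Next comes O5 with a charge of -0.41 e at the transition state of the substituted carbon at carbon path, and beside it O5 with a charge of -0.43 e at the transition state of the substituted carbon at oxygen path. At the alkyne carbons the calculation has C4 with a charge of -0.12 e at the transition state of the substituted carbon at carbon path and C8 with a charge of -0.14 e. The rival path puts the same two atoms at C8 with a charge of -0.28 e at the transition state of the substituted carbon at oxygen path and C4 with a charge of 0.01 e.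

Each path ends at its own ring product, and the reaction energy in electronic energy between the separate, relaxed molecules of the two sides at ωB97M-V/def2-TZVP//B3LYP-D3(BJ)/def2-SVP in the gas phase on the substituted carbon at carbon path, -46.4 kcal/mol, and that on the substituted carbon at oxygen path, -47.4 kcal/mol, are about the same. The calculation carries a second pair of barriers as well, and the barrier in electronic energy above the separated molecules at B3LYP-D3(BJ)/def2-SVP in the gas phase on the substituted carbon at carbon path, 9.0 kcal/mol, and that on the substituted carbon at oxygen path, 9.0 kcal/mol, are about the same.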